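A: Where between its two ends does the transition state of this step lie? Here is the step: `C[N+:1]([C-:6](c1ccccc1)[CH:8]=[CH2:7])=[CH2:9]>>C[N:1]1[C:6](c2ccccc2)=[CH:8][CH2:7][CH2:9]1`

B: Start with the left side. What is attached to what?

A: N1 carries a methyl group and the formal positive charge, and a double bond joins it to the methylene end C9. C6 carries the formal negative charge, a phenyl group and a vinyl group made of C8 and C7.

B: And the right side?

A: Counting along the chain from C9 through N1, C6 and C8 to C7 gives five atoms, so joining the ends closes a five-membered ring. C9-C7 forms. C6-C8 rises to a double bond, while N1-C9 and C8-C7 each drop to a single bond. The formal charges are gone, and the methyl and phenyl groups stay on N1 and C6.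

A: As drawn, from left to right, this step is a 1,5-electrocyclisation of a C-vinyl azomethine ylide.

B: How long is the new bond at the saddle point, and how much of it exists there?

A: By bond order is meant the Wiberg bond order in the IAO basis, by charge the IAO charge, at B3LYP-D3(BJ)/def2-SVP. The calculation has C9-C7 measuring 2.45 Å at the transition state, and then C9-C7 measuring 1.54 Å at the product end of the path. The optimised saddle structure shows C9-C7 with a bond order of 0.42 at the transition state, and C9-C7 has covered 31% of the way to its product bond order.

B: What about the bonds that shift within the chain?

A: That structure has C6-C8 with a bond order of 1.44, N1-C9 with a bond order of 1.31 and C8-C7 with a bond order of 1.48.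

B: Does the charge on the two joining carbons shift on the way up?

A: The path starts with -0.31 e on C9 at the reactant end of the path beside -0.35 e on C7. Next come -0.25 e on C9 at the transition state and -0.35 e on C7.

B: So where does the transition state lie, and is anything hiding along the path?

A: The saddle point is early, and the path has a single stage.

B: How high is the climb?

A: Unless something else is named, an energy here is an electronic energy at B3LYP-D3(BJ)/def2-TZVP on geometries from B3LYP-D3(BJ)/def2-SVP in the gas phase, and a barrier is counted from the minimum at the reactant end of the path. The calculation gives a barrier of 8.5 kcal/mol in electronic energy above the minimum at the reactant end of the path at B3LYP-D3(BJ)/def2-TZVP//B3LYP-D3(BJ)/def2-SVP in the gas phase.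

B: And where does the step end?

A: The ring closes the path with a -38.7 kcal/mol reaction energy in electronic energy between the minima at the two ends of the path at B3LYP-D3(BJ)/def2-TZVP//B3LYP-D3(BJ)/def2-SVP in the gas phase.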